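The bonds that have to be made and broken carry their atom labels in this reaction: `C[C:7](=O)[CH:8](C)[NH:9][NH:1]C>>C/[N:1]=[NH+:9]/[CH-:8]C.C[CH:7]=O`. In this step, as in every member of its class, a carbon-hydrogen bond forms, a carbon-carbon bond breaks, a hydrogen-nitrogen bond breaks and a nitrogen-nitrogen single bond becomes a double bond; the members are steps that start from one molecule, all from a public data set and recomputed here. Membership goes by the changing bonds and by which of them share an atom, not by what else the molecule bears; the largest member has 10 non-hydrogen atoms. C7-H1 is the one bond that forms, and C8-C7 and N1-H1 are the two that break. The starting material is a single open-chain molecule, a ketone with a methylhydrazine unit on the carbon next to its carbonyl group. C7 is the ketone carbon: it bears the oxygen and a methyl group, and it is joined to C8. C8 bears a methyl group and one hydrogen, and it is joined to N9. N9 bears one hydrogen and is joined to N1. N1 bears a methyl group and H1. H1 therefore has to pass from N1 to C7. At the saddle point, C7, C8, N9, N1 and H1 form a ring of five atoms. The step gives two molecules. One is acetaldehyde, in which H1 is now the aldehyde hydrogen on C7. The other has the new double bond N9-N1, with a formal positive charge on N9 and a formal negative charge on C8; N1 now bears no hydrogen. Both barriers are electronic energies in the gas phase, counted from the minimum at the reactant end of the path, on geometries from B3LYP-D3(BJ)/def2-SVP. +9.3 kcal/mol: by so much this step's barrier moves from B3LYP-D3(BJ)/def2-SVP, 55.6 kcal/mol, to ωB97M-V/def2-TZVP, 64.9 kcal/mol. Over 57 steps of the class, computed alike, that change has a median of +7.3 kcal/mol; its middle eight tenths run from +5.9 kcal/mol to +8.8 kcal/mol: this step lies over the upper end of that span. Take the barrier at B3LYP-D3(BJ)/def2-SVP of a next step computed alike and add the median of its class; the barrier at ωB97M-V/def2-TZVP should lie within 1.5 kcal/mol of that: of the steps counted, eight of ten or more bear that out. Left as it stands, this step's 55.6 kcal/mol at B3LYP-D3(BJ)/def2-SVP lies 9.3 kcal/mol from its barrier at ωB97M-V/def2-TZVP; once the median is added the distance is 2.0 kcal/mol (the sum: 62.9 kcal/mol): outside the allowance. The 57 steps counted include this step.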